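What do the drawn structures show before any energy is asked for? The diene `[CH2:9]=[CH:7]/[CH:8]=[CH:4]/c1ccco1` carries a furyl ring on C4 and ends in the unsubstituted methylene carbon C9. Its partner `O=C/[CH:3]=[CH:2]/Cl` carries the aldehyde group on C3 and the chlorine on C2. C9-C2 forms and C4-C3 forms, giving `O=C[C@H]1[C@H](Cl)CC=C[C@@H]1c1ccco1`, in which aldehyde, furyl and chlorine stand on three neighbouring ring carbons. The reacting atoms form a ring of six at the transition state, which is exo and has the aldehyde carbonyl group s-cis to the reacting C3-C2 double bond.

How high would the climb be? The forecaster reasoned that the furyl ring feeds the diene and that the aldehyde pulls density from the alkene. It thought the exo, s-cis arrangement should cost something against the best path. The chlorine next to the new bond at C2 and the absence of any acid catalyst were expected to add to the barrier. For the reaction energy the forecaster argued that two pi bonds would be traded for two sigma bonds, while the loss of conjugation was expected to be small.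

A barrier needs a convention before it means anything: barriers are counted from the separated molecules; unless something else is named they are given in electronic energy, in the gas phase, at ωB97M-V/def2-TZVP//B3LYP-D3(BJ)/def2-SVP. The saddle point then stands at a barrier of 17.3 kcal/mol in electronic energy above the separated molecules at ωB97M-V/def2-TZVP//B3LYP-D3(BJ)/def2-SVP in the gas phase. On that height, the blind forecast of 22.5 kcal/mol for the barrier in electronic energy above the separated molecules at ωB97M-V/def2-TZVP//B3LYP-D3(BJ)/def2-SVP in the gas phase was 5.2 kcal/mol too high. The product side lies at a reaction energy in electronic energy between the separate, relaxed molecules of the two sides at ωB97M-V/def2-TZVP//B3LYP-D3(BJ)/def2-SVP in the gas phase that comes to -41.7 kcal/mol. The blind forecast of -31.0 kcal/mol for the reaction energy in electronic energy between the separate, relaxed molecules of the two sides at ωB97M-V/def2-TZVP//B3LYP-D3(BJ)/def2-SVP in the gas phase was 10.7 kcal/mol too high.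

Which kind of energy is meant? Zero-point energy is the vibrational energy that a molecule keeps even in its lowest state. With it included, the calculation has a barrier of 19.1 kcal/mol in electronic energy with zero-point energy above the separated molecules at ωB97M-V/def2-TZVP//B3LYP-D3(BJ)/def2-SVP in the gas phase. The next kind is a barrier of 18.3 kcal/mol in enthalpy above the separated molecules at ωB97M-V/def2-TZVP//B3LYP-D3(BJ)/def2-SVP in the gas phase. Then comes a barrier of 32.2 kcal/mol in free energy (harmonic, 1 atm) above the separated molecules at ωB97M-V/def2-TZVP//B3LYP-D3(BJ)/def2-SVP in the gas phase. Treating the low modes differently yields a barrier of 33.1 kcal/mol in free energy (low modes after Grimme, 1 atm) above the separated molecules at ωB97M-V/def2-TZVP//B3LYP-D3(BJ)/def2-SVP in the gas phase. Changing the standard state as well leaves a barrier of 31.2 kcal/mol in free energy (low modes after Grimme, 1 M) above the separated molecules at ωB97M-V/def2-TZVP//B3LYP-D3(BJ)/def2-SVP in the gas phase.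

And from where is the count taken? Starting at the other zero, the same saddle point means a barrier of 19.3 kcal/mol in electronic energy above the complex of the two partners at ωB97M-V/def2-TZVP//B3LYP-D3(BJ)/def2-SVP in the gas phase.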